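Student: My notes give several barriers for one saddle point, so which number is the barrier of this step?

Tutor: Let us begin with the drawing: `CC[C:7](=[O:8])[C:6](C)(C)[B:2](C)C>>CC[C:7]([O:8][B:2](C)C)=[C:6](C)C`. On the left, C6 carries two methyl groups and B2, and B2 carries two methyl groups of its own. Next to C6 stands the carbonyl carbon C7, which bears an ethyl group and the oxygen O8. On the right, B2 sits on O8, and each methyl and ethyl group stays on its atom. B2-O8 forms and B2-C6 breaks; C7-O8 drops to a single bond and C6-C7 rises to a double bond. As drawn, from left to right, this step is a 1,3-shift of boron from carbon to oxygen in an alpha-boryl ketone.

Your question now splits in three. How high does the saddle point stand above the ketone? Where does the barrier stand in other kinds of energy? Where does it stand when the same geometries go to other levels?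

First the convention. Unless something else is named, an energy here is an electronic energy at ωB97M-V/def2-TZVP on geometries from B3LYP-D3(BJ)/def2-SVP in the gas phase and a barrier is counted from the reactant at its lowest located minimum. On that footing, the calculation arrives at a barrier that comes to 9.7 kcal/mol in electronic energy above the reactant at its lowest located minimum at ωB97M-V/def2-TZVP//B3LYP-D3(BJ)/def2-SVP in the gas phase. Keep that figure in view as we go through the kinds of energy.

Adding zero-point energy, the step shows a barrier that comes to 9.8 kcal/mol in electronic energy with zero-point energy above the reactant at its lowest located minimum at ωB97M-V/def2-TZVP//B3LYP-D3(BJ)/def2-SVP in the gas phase. Going from electronic energy to electronic energy with zero-point energy at B3LYP-D3(BJ)/def2-SVP in the gas phase moves the barrier, counted from the reactant at its lowest located minimum, by 0.1 kcal/mol: the two values count as about the same.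

The enthalpy of activation is the difference in enthalpy between the transition state and the reactant. For this step the calculation has a barrier that comes to 9.0 kcal/mol in enthalpy above the reactant at its lowest located minimum at ωB97M-V/def2-TZVP//B3LYP-D3(BJ)/def2-SVP in the gas phase. Going from electronic energy to enthalpy at B3LYP-D3(BJ)/def2-SVP in the gas phase moves the barrier, counted from the reactant at its lowest located minimum, by 0.7 kcal/mol: the two values count as about the same.

Free energy comes next, and the harmonic treatment yields a barrier that comes to 11.6 kcal/mol in free energy (harmonic, 1 atm) above the reactant at its lowest located minimum at ωB97M-V/def2-TZVP//B3LYP-D3(BJ)/def2-SVP in the gas phase. Going from electronic energy to free energy (harmonic, 1 atm) at B3LYP-D3(BJ)/def2-SVP in the gas phase raises the barrier, counted from the reactant at its lowest located minimum, by 1.9 kcal/mol. With the other standard state, the step has a barrier that comes to 11.6 kcal/mol in free energy (harmonic, 1 M) above the reactant at its lowest located minimum at ωB97M-V/def2-TZVP//B3LYP-D3(BJ)/def2-SVP in the gas phase.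

The low modes are the next choice, and their treatment gives a barrier that comes to 10.7 kcal/mol in free energy (low modes after Grimme, 1 atm) above the reactant at its lowest located minimum at ωB97M-V/def2-TZVP//B3LYP-D3(BJ)/def2-SVP in the gas phase. Going from electronic energy to free energy (low modes after Grimme, 1 atm) at B3LYP-D3(BJ)/def2-SVP in the gas phase moves the barrier, counted from the reactant at its lowest located minimum, by 1.0 kcal/mol: the two values count as about the same. With the other standard state once again, the calculation arrives at a barrier that comes to 10.7 kcal/mol in free energy (low modes after Grimme, 1 M) above the reactant at its lowest located minimum at ωB97M-V/def2-TZVP//B3LYP-D3(BJ)/def2-SVP in the gas phase.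

Now hold the structures still and change the level instead. With the saddle point and the minima on both sides kept as optimised at B3LYP-D3(BJ)/def2-SVP, the barrier in electronic energy above the reactant at its lowest located minimum in the gas phase comes to 10.4 kcal/mol at B3LYP-D3(BJ)/def2-SVP, 9.7 kcal/mol at B3LYP/6-31G(d), 10.7 kcal/mol at B3LYP-D3(BJ)/6-31G(d), 7.9 kcal/mol at M06-2X/6-31G(d) and 9.7 kcal/mol at ωB97M-V/def2-TZVP.

Each of these can also be set against the level that made the geometries. Going from B3LYP-D3(BJ)/def2-SVP to B3LYP/6-31G(d)//B3LYP-D3(BJ)/def2-SVP, in electronic energy in the gas phase, moves the barrier, counted from the reactant at its lowest located minimum, by 0.7 kcal/mol: the two values count as about the same. Changing only the basis set, going from B3LYP-D3(BJ)/def2-SVP to B3LYP-D3(BJ)/6-31G(d)//B3LYP-D3(BJ)/def2-SVP, in electronic energy in the gas phase, moves the barrier, counted from the reactant at its lowest located minimum, by 0.3 kcal/mol: the two values count as about the same. The remaining functional on that basis set gives a shift of its own: going from B3LYP-D3(BJ)/def2-SVP to M06-2X/6-31G(d)//B3LYP-D3(BJ)/def2-SVP, in electronic energy in the gas phase, lowers the barrier, counted from the reactant at its lowest located minimum, by 2.5 kcal/mol.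

Where does the step lead, once boron stands on O8? The path has a reaction energy of -23.4 kcal/mol in electronic energy between the minima at the two ends of the path at B3LYP-D3(BJ)/def2-SVP in the gas phase. The step ends with a reaction energy of -21.3 kcal/mol in electronic energy between the minima at the two ends of the path at ωB97M-V/def2-TZVP//B3LYP-D3(BJ)/def2-SVP in the gas phase.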